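A: The first thought on seeing `O=[c:5]1[o:9][n:4][c:8](-[c:6]2ccc(-c3cccc(C(F)(F)F)c3)s2)[o:7]1>>O=[C:5]=[O:9].FC(F)(F)c1cccc(-c2cc[c:6]([N:4]=[C:8]=[O:7])s2)c1` goes to the ring of two oxygen atoms, a nitrogen atom and two carbon atoms.

B: The step drawn here, read from left to right, is a loss of carbon dioxide from a dioxazolone to an isocyanate (the Lossen type).

A: C6 stands in the thiophene ring and is joined to C8. That thiophene ring bears a phenyl ring with a trifluoromethyl group. C5 carries a carbonyl oxygen and sits between O7 and O9, while N4 sits between O9 and C8. As drawn, C6-N4 forms, and C6-C8, N4-O9 and C5-O7 break.

B: What did the forecaster make of that?

A: The forecaster reasoned that N4-O9 would be the weakest link of the ring. It thought the thienyl group would shift from C8 to N4 while the ring gave off carbon dioxide.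

B: And C5-O7?

A: The forecaster argued that C5 already looked much like a carbon dioxide carbon. It concluded that C5-O7 would need only a modest stretch at the saddle point.

B: And the migrating carbon?

A: C6 was expected to begin bridging toward N4 with C6-C8 only loosened. That bond should stretch modestly from its single-bond length.

B: What about the height of the barrier and the position of the saddle point?

A: The forecaster judged the thiophene ring to be electron-rich. It reasoned that this ring would lower the barrier against a plain alkyl group. The forecaster argued that releasing a very stable small molecule would make the step strongly exothermic. It concluded that the transition state would sit early. The forecaster finished with one figure for the barrier and one length each for C5-O7 and C6-C8.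

B: Now the calculation. Is there a saddle point?

A: The calculation locates one with a single imaginary frequency of 420i cm-1.

B: Where does C6-C8 stand there?

A: The optimised path runs from a C6-C8 distance of 1.44 Å at the reactant end of the path to a C6-C8 distance of 1.50 Å at the transition state. The forecast of 1.65 Å for C6-C8 turned out 0.15 Å too long, which counts as a hit.

B: And the ring bond at C5?

A: Here the path runs from a C5-O7 distance of 1.39 Å at the reactant end of the path to a C5-O7 distance of 2.05 Å at the transition state. The forecast of 1.55 Å for C5-O7 turned out 0.50 Å too short.

B: The two bonds at nitrogen?

A: The computed structure has an N4-O9 distance of 1.94 Å, with a C6-N4 distance of 2.11 Å. One convention comes in before the bonds are compared: the bond orders are of Wiberg's kind, in the IAO basis and the charges are IAO charges, at B3LYP-D3(BJ)/def2-SVP.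

B: How far has each bond come?

A: N4-O9 has made 65% of its change in bond order at the transition state, and C5-O7 has made 76% of its change in bond order. C6-N4 has made 16% of its change in bond order, and C6-C8 has made 18% of its change in bond order. The four forming and breaking bonds have made 44% of their change in bond order on average. The blind forecast that the transition state would be early does not hold: this is a central transition state.

B: And the sequence along the path?

A: Along the path the bonds change in one stage. Along the path N4-O9 changes before C6-C8, and along the path C5-O7 changes before C6-N4.

B: What do the two ring oxygens carry?

A: The calculation has -0.30 e on O7 at the reactant end of the path and -0.46 e on O7 at the transition state. Alongside stand -0.21 e on O9 at the reactant end of the path and -0.31 e on O9 at the transition state.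

B: That leaves the energy. What is the convention?

A: Unless something else is named, barriers are counted from the reactant at its lowest located minimum and given in electronic energy, in the gas phase, at ωB97M-V/def2-TZVP//B3LYP-D3(BJ)/def2-SVP. The step as a whole comes with a reaction energy of -36.0 kcal/mol between the separate, relaxed molecules of the two sides, in electronic energy at ωB97M-V/def2-TZVP//B3LYP-D3(BJ)/def2-SVP in the gas phase.

B: And the climb to the saddle point?

A: On the geometries optimised at B3LYP-D3(BJ)/def2-SVP, the saddle point's and those of the minima on both sides, the barrier in electronic energy above the reactant at its lowest located minimum in the gas phase comes to 40.6 kcal/mol at B3LYP-D3(BJ)/def2-SVP, 36.6 kcal/mol at B3LYP-D3(BJ)/def2-TZVP, 45.4 kcal/mol at PBE0-D3(BJ)/def2-TZVP, 48.2 kcal/mol at ωB97X-D/def2-SVP and 44.1 kcal/mol at ωB97M-V/def2-TZVP. The blind forecast of 29.0 kcal/mol for the barrier in electronic energy above the reactant at its lowest located minimum at ωB97M-V/def2-TZVP//B3LYP-D3(BJ)/def2-SVP in the gas phase turned out 15.1 kcal/mol too low.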